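`Fc1ccccc1[CH2:1][OH:9].C1CC1[CH:3]=[O:6]`

The carbonyl carbon C3 of the aldehyde carries a cyclopropyl ring in one member and a methoxymethyl group in the other. The alcohol is the same in both: its carbon C1 bears the fluorophenyl ring and H1, and its oxygen O9 bears H9. The cyclopropyl member is drawn as `Fc1ccccc1[CH2:1][OH:9].C1CC1[CH:3]=[O:6]>>Fc1ccccc1[CH:1]=[O:9].C1CC1[CH2:3][OH:6]`, and the methoxymethyl member as `Fc1ccccc1[CH2:1][OH:9].COC[CH:3]=[O:6]>>Fc1ccccc1[CH:1]=[O:9].COC[CH2:3][OH:6]`.

What changes in these drawings? H1 passes from C1 to C3, and H9 passes from O9 to O6. H1-C3 and H9-O6 form, while H1-C1 and O9-H9 break. C3-O6 drops to a single bond and C1-O9 rises to a double bond. The varied group stands directly on C3, an atom that gains a bond.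

What should that group do to the barrier? The forecaster reasoned that the barrier would depend on how willing C3 would be to accept a hydride. It thought that the cyclopropyl ring would donate electrons toward the carbonyl and leave C3 less willing. It argued that the ether oxygen of the methoxymethyl group would withdraw electrons and make C3 more electrophilic. The forecaster concluded that the methoxymethyl member would have the lower barrier. It also guessed a figure for the gap between the two members.

Energies are given in electronic energy at ωB97M-V/def2-TZVP//B3LYP-D3(BJ)/def2-SVP in the gas phase and a barrier is counted from the separated molecules, unless something else is named. The blind forecast that the methoxymethyl member would have the lower barrier holds: the barrier in electronic energy above the separated molecules at ωB97M-V/def2-TZVP//B3LYP-D3(BJ)/def2-SVP in the gas phase for the methoxymethyl member, 22.3 kcal/mol, is lower than that for the cyclopropyl member, 27.5 kcal/mol. As to the size, the blind forecast of 2.5 kcal/mol for the gap by which the methoxymethyl member would lie below the other, both barriers taken in electronic energy above the separated molecules at ωB97M-V/def2-TZVP//B3LYP-D3(BJ)/def2-SVP in the gas phase, came out 2.7 kcal/mol too small. From one member to the other, the barrier in electronic energy above the separated molecules at ωB97M-V/def2-TZVP//B3LYP-D3(BJ)/def2-SVP in the gas phase of the cyclopropyl member lies 5.2 kcal/mol above that of the methoxymethyl member.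

Charges are IAO charges and bond orders are Wiberg bond orders in the IAO basis, at B3LYP-D3(BJ)/def2-SVP. How far has each bond come at the two transition states? The next bond to ask about is H1-C3, formed on the carbon that bears the varied group, and with it H1-C1, which gives up the same hydrogen. The two members are about the same in the share of its change in bond order that H1-C3 has made, the share of its change in bond order that H1-C1 has made, the charge on H1, the charge on C1, the charge on O9, the charge on H9, the charge on C3 and the charge on O6, all at the transition state.

Then comes the second hydrogen, H9. At the receiving oxygen, the share of its change in bond order that H9-O6 has made at the transition state of the cyclopropyl member, 52%, is larger than that at the transition state of the methoxymethyl member, 44%. At the departing oxygen, the share of its change in bond order that O9-H9 has made at the transition state of the methoxymethyl member, 44%, is smaller than that at the transition state of the cyclopropyl member, 52%.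

How evenly do the bonds change within each member? At the transition state of the cyclopropyl member, H1-C3, H9-O6, H1-C1 and O9-H9 are about equally far along. At the transition state of the methoxymethyl member, H9-O6 and O9-H9 are about equally far along, and H1-C1 and H1-C3 are about equally far along at the transition state of the methoxymethyl member. Seen along the path, the transition state is central in both members.

Where does the step end? The reaction energy in electronic energy between the separate, relaxed molecules of the two sides at ωB97M-V/def2-TZVP//B3LYP-D3(BJ)/def2-SVP in the gas phase for the methoxymethyl member, -5.8 kcal/mol, is lower than that for the cyclopropyl member, 1.0 kcal/mol.

And the barriers at the level of the geometry itself? The barrier in electronic energy above the separated molecules at B3LYP-D3(BJ)/def2-SVP in the gas phase for the methoxymethyl member, 12.6 kcal/mol, is lower than that for the cyclopropyl member, 18.5 kcal/mol.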